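I start with the structures as drawn. The diene is `C=C/C=C/Br`, with labels `Br/[CH:2]=[CH:1]/[CH:6]=[CH2:8]`. A bromine sits on C2, at one end of the four-carbon chain. The other end, C8, is a plain methylene. The second molecule is `C=C(Br)C(=O)OC`, with labels `COC(=O)[C:4](Br)=[CH2:5]`. Its C4 carries a bromine and a methyl ester group. Its C5 is again a plain methylene.

Now the product, `COC(=O)[C@@:4]1(Br)[C@H:2](Br)[CH:1]=[CH:6][CH2:8][CH2:5]1`. It holds a six-membered carbon ring. C8-C5 forms. C2-C4 forms. C8-C6 drops to a single bond, C1-C2 drops to a single bond, and C5-C4 drops to a single bond. C6-C1 rises to a double bond. The two bromine-bearing carbons end up as neighbours. The two methylene ends join each other.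

At the saddle point the reacting atoms form a ring of six atoms. The diene is s-cis there, and the approach is exo. That is the step. I commit to it and move on.

How high is the barrier? That question needs a convention before it has an answer. I fix one: energies are given in electronic energy at ωB97M-V/def2-TZVP//B3LYP-D3(BJ)/def2-SVP in the gas phase, unless something else is named, and a barrier is counted from the separated molecules.

With that fixed, the calculation finds a 15.8 kcal/mol barrier in electronic energy above the separated molecules at ωB97M-V/def2-TZVP//B3LYP-D3(BJ)/def2-SVP in the gas phase.

Next question: from where do I count? Two molecules can meet and settle into a complex ahead of the saddle point. That complex is a second starting point. Counted from there, the same saddle point stands as a 19.4 kcal/mol barrier in electronic energy above the complex of the two partners at ωB97M-V/def2-TZVP//B3LYP-D3(BJ)/def2-SVP in the gas phase.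

How far apart do the two zeros lie at the level of the geometry itself? There, counted from the complex of the two partners the barrier in electronic energy at B3LYP-D3(BJ)/def2-SVP in the gas phase is 5.7 kcal/mol higher than counted from the separated molecules. One caution: in a basis of this size each partner borrows the other's basis functions once the two are close, which lowers the complex and the transition state by a few kcal/mol against the separated molecules (basis-set superposition).

Now the level of theory. I keep the geometries and change only the method. What does each one give? Side by side, with the saddle point and the minima on both sides kept as optimised at B3LYP-D3(BJ)/def2-SVP, the barrier in electronic energy above the separated molecules in the gas phase comes to 7.9 kcal/mol at B3LYP-D3(BJ)/def2-SVP, 8.1 kcal/mol at B3LYP-D3(BJ)/6-31G(d), 11.9 kcal/mol at M06-2X/6-31G(d), 13.1 kcal/mol at ωB97X-D/def2-SVP and 15.8 kcal/mol at ωB97M-V/def2-TZVP.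

I go through the shifts against the geometry's own level, one at a time. Changing only the basis comes up as follows: in electronic energy in the gas phase, the change from B3LYP-D3(BJ)/def2-SVP to B3LYP-D3(BJ)/6-31G(d)//B3LYP-D3(BJ)/def2-SVP moves the barrier, counted from the separated molecules, by 0.2 kcal/mol, which counts as about the same. Then another functional: in electronic energy in the gas phase, the change from B3LYP-D3(BJ)/def2-SVP to M06-2X/6-31G(d)//B3LYP-D3(BJ)/def2-SVP raises the barrier, counted from the separated molecules, by 4.0 kcal/mol. And one further functional: in electronic energy in the gas phase, the change from B3LYP-D3(BJ)/def2-SVP to ωB97X-D/def2-SVP//B3LYP-D3(BJ)/def2-SVP raises the barrier, counted from the separated molecules, by 5.3 kcal/mol.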